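The bonds at stake in `COc1cccc(-[c:6]2[n:1][s:2][c:9](=O)[o:3]2)c1>>COc1cccc([C:6]#[N+:1][S-:2])c1.O=[C:9]=[O:3]` are C6-O3 and S2-C9. The step drawn here, read from left to right, is a loss of carbon dioxide from a 1,3,4-oxathiazol-2-one to a nitrile sulfide.

Both of these bonds break, and no connection between two previously unbonded atoms is made. The left side is a single molecule built on a five-membered ring that holds one nitrogen, one sulfur, one oxygen and two carbons. Going round that ring, C6 is bonded to N1, N1 to S2, S2 to C9, C9 to O3, and O3 closes back onto C6. Outside the ring, C9 carries a carbonyl oxygen, and C6 carries a benzene ring with a methoxy group in the meta position. The right side has two molecules. One is carbon dioxide, in which C9 sits between O3 and the carbonyl oxygen, and C9-O3 rises to a double bond. The other is the nitrile sulfide, a chain running from the aryl carbon through C6 and N1 to S2. C6-N1 is drawn there as a triple bond, N1 bears a formal positive charge, and S2, now a terminal atom, bears a formal negative charge.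

Reaction energies are differences between the separate, relaxed molecules of the two sides; all energies are electronic energies in the gas phase; one set of geometries, optimised at B3LYP-D3(BJ)/def2-SVP, serves both levels. This step's reaction energy reads 10.0 kcal/mol at B3LYP/def2-SVP and 14.9 kcal/mol at B3LYP-D3(BJ)/def2-SVP, a shift of +4.9 kcal/mol. For this class (261 counted steps), the median shift is +4.8 kcal/mol, with eight of ten between +4.5 kcal/mol and +5.3 kcal/mol; this step, one of those counted, lies inside that span. For a further step of this class, the reaction energy at B3LYP-D3(BJ)/def2-SVP is estimated as the one at B3LYP/def2-SVP plus 4.8 kcal/mol, usually to within 0.5 kcal/mol, as far as that span reaches from the median; the margin tells how well the one level can stand in for the other in this class, not how accurate either is. Worked on this step, 10.0 kcal/mol plus 4.8 kcal/mol makes 14.8 kcal/mol; at B3LYP-D3(BJ)/def2-SVP the calculation gives 14.9 kcal/mol, 0.1 kcal/mol away, inside the margin.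

How often such an estimate holds was counted on some computed cases of the class; for further cases it may hold less often.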